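Here is the step as drawn, and you read it from the groups at its reacting atoms: `COC[C:4]([C-:9](S(C)(=O)=O)[N+:1](C)=[CH2:5])=[O:3]>>COC[C:4]1=[C:9](S(C)(=O)=O)[N:1](C)[CH2:5][O:3]1`. As drawn, from left to right, this step is a ring closure of an acyl azomethine ylide to a 4-oxazoline.

What do you see at the reacting atoms on the left? C9 carries the methylsulfonyl group and the formal negative charge. Its neighbour N1 carries a methyl group and the formal positive charge, and N1 is double-bonded to C5, a terminal methylene carbon. C4, bonded to C9, is the carbonyl carbon: O3 is its oxygen, and a methoxymethyl group is its substituent. The reactant is one open-chain molecule, neutral overall, with those two formal charges inside it.

And on the right? The product is also one molecule, and it has a ring of five atoms, one of them oxygen and one nitrogen. Which bond is new? C5-O3 forms, and it closes that ring. Which bond is gone? Between these atoms none is lost outright, and the change lies in the double bonds. C4-O3 drops to a single bond. N1-C5 drops to a single bond as well. C9-C4 rises to a double bond, the one double bond of the ring. Where are the formal charges now? You find none on the right, neither on N1 nor on C9.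

Both reaction energies are taken between the reactant and the product, each at its lowest located minimum, the reactant side's energy being taken off the product side's; everything here is at B3LYP-D3(BJ)/def2-SVP in the gas phase, the geometries and harmonic frequencies too; throughout this class one molecule becomes another; free energies are for ideal gases at 298.15 K, each species at 1 atm; the entropy term of a correction is minus that temperature times the change of entropy, so a loss of entropy gives it a plus sign. The electronic reaction energy of this step, -8.2 kcal/mol, becomes -6.8 kcal/mol in free energy: the correction amounts to +1.4 kcal/mol. The entropy term alone comes to +0.7 kcal/mol: as many molecules leave as entered, and what changes is mostly vibration; zero-point energy and thermal enthalpy make up the other +0.7 kcal/mol of the correction. Taking every class together, over 17,607 computed steps in which one molecule becomes another, none larger than 26 non-hydrogen atoms, the corrections have +0.1 kcal/mol as their median, and four in five of them lie from -1.6 kcal/mol to +3.1 kcal/mol; without a class to go by, the rule by the count of molecules gives the estimate: the electronic reaction energy itself, with a margin of 3.0 kcal/mol. Within the class, over 55 counted steps, the correction has its median at +1.3 kcal/mol; +0.8 kcal/mol to +1.8 kcal/mol holds four of five; the step told here stands inside that range. The class's rule gives a further step's reaction energy in free energy as its electronic reaction energy plus 1.3 kcal/mol, and its margin is 0.5 kcal/mol, that range's farthest reach from its median, which covers at least four in five of the counted steps; the two margins come from how far the corrections scatter; the error of the level itself is in neither. On this step the rule by the count of molecules adds nothing: -8.2 kcal/mol against -6.8 kcal/mol computed, 1.4 kcal/mol apart, inside the count's margin of 3.0 kcal/mol. By the class's median, -8.2 kcal/mol plus 1.3 kcal/mol, the estimate for this step is -6.9 kcal/mol: a gap of 0.1 kcal/mol to the computed -6.8 kcal/mol, inside the class's margin of 0.5 kcal/mol; the nearer estimate is the class's.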